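The bonds to be made and broken are read from the labelled reaction `C[C:4](=[CH2:9])[CH-:3][N+:8]#[C:5]C(F)F>>C[C:4]1=[CH:3][N:8]=[C:5](C(F)F)[CH2:9]1`.

The step drawn here, read from left to right, is a 1,5-electrocyclisation of a C-vinyl nitrile ylide.

C5-C9 is the new bond, and the drawing shows no bond broken. The reactant is an open chain with two formal charges. C3 carries the negative charge and one hydrogen, and N8 carries the positive charge and a triple bond to C5. C5 bears a difluoromethyl group. C3 is also bonded to C4, which bears a methyl group and a double bond to the methylene end C9. The product is a neutral five-membered ring made up of C4, C3, N8, C5 and C9, with N8 as its one nitrogen. In this ring, C4-C9 drops to a single bond and C3-C4 rises to a double bond. The carbon-nitrogen triple bond of the reactant is a double bond in the product.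

The geometries come from B3LYP-D3(BJ)/def2-SVP and stay the same at both levels; each reaction energy is taken between the reactant and the product, each at its lowest located minimum; electronic energies in the gas phase are used throughout. For this step the calculation gives a reaction energy of -43.5 kcal/mol at B3LYP-D3(BJ)/def2-SVP and of -41.9 kcal/mol at B3LYP-D3(BJ)/def2-TZVP; the shift is +1.6 kcal/mol. For this class (99 counted steps), the median shift is +1.2 kcal/mol, with eight of ten between +0.6 kcal/mol and +1.9 kcal/mol; this step is among those counted and lies inside that span. For a further step in this class, add 1.2 kcal/mol to the value at B3LYP-D3(BJ)/def2-SVP, and the result estimates that step's reaction energy at B3LYP-D3(BJ)/def2-TZVP, usually to within 0.7 kcal/mol (how far that span reaches from its median); the margin is on the shift between the two levels alone, not on how accurate either level is. On this step: -43.5 kcal/mol plus 1.2 kcal/mol gives -42.3 kcal/mol; the value computed at B3LYP-D3(BJ)/def2-TZVP is -41.9 kcal/mol, a gap of 0.4 kcal/mol, inside the margin.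

How often such an estimate holds was counted on some computed cases of the class; for further cases it may hold less often.

With the geometries unchanged, a better level, ωB97M-V/def2-TZVP, gives this step a reaction energy of -50.9 kcal/mol.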